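Bonds to make and break, as drawn in `CCO[CH2:2][C:7][Cl:5]>>CCO/[CH:2]=[CH:7]\[Cl:5]`: H2-C7 has to form and H2-C2 has to break.

As drawn, from left to right, this step is a 1,2-shift of hydrogen in a singlet carbene.

Start with the left side. The molecule there is a two-carbon chain with an ethoxy group at one end and a chlorine at the other. C2 is the ether carbon: it is bonded to the ethoxy oxygen, to C7, to H2 and to one further hydrogen, four neighbours in all. C7 is the carbene carbon: it has two neighbours, C2 and Cl5, and bears no hydrogen. The drawing puts no formal charge on any atom. The ethyl part of the ethoxy group takes no part in any bond change as drawn, and the carbon-oxygen bond at C2 is drawn single on both sides.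

Now the changes. H2 is bonded to C2 on the left and to C7 on the right, and it is the one hydrogen that changes its carbon. The other hydrogen on C2 keeps its place. Counting hydrogens on the two reacting carbons: C2 has two on the left and one on the right, C7 has none on the left and one on the right. C2-C7 is a single bond on the left and rises to a double bond on the right. C7-Cl5 is drawn single on both sides. Left and right are isomers, with the same count of each kind of atom.

New on the right is the C2-C7 double bond, with C2 bearing the ethoxy oxygen and one hydrogen, and C7 bearing Cl5 and the former H2; as drawn, the ethoxy oxygen and Cl5 stand cis across that double bond.

B3LYP-D3(BJ)/def2-SVP for energies, geometries and harmonic frequencies alike, an ideal gas at 298.15 K and 1 atm; in this class one molecule passes through the saddle point, and barriers count from the reactant at its lowest located minimum.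

From electronic to Gibbs free energy a barrier adds three changes: zero-point energy, thermal enthalpy, and entropy times minus the temperature.

A correction of -1.0 kcal/mol leads from 5.0 kcal/mol in electronic energy to 4.0 kcal/mol in free energy.

117 reactions counted for the class: a median correction of -1.6 kcal/mol, four in five between -2.6 kcal/mol and -0.8 kcal/mol; here it lies inside that range.

What to try on a further reaction of the class: take off 1.6 kcal/mol, allow a margin of 1.0 kcal/mol; at least four cases in five stayed inside that.

Here: 3.4 kcal/mol with the median correction, 4.0 kcal/mol by the calculation: 0.6 kcal/mol apart, inside the margin.

How often such an estimate holds was counted on some computed cases of the class; for further cases it may hold less often.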